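Which bonds have to be made and broken in the step `N#Cc1cccc([C:7]([C:6]2=[C:8]([CH3:2])CCC2)=[O:1])c1>>N#Cc1cccc(/[C:7](=[C:6]2\CCC[C:8]2=[CH2:2])[OH:1])c1`, and what are the molecules on its two sides?

The step drawn here, read from left to right, is a [1,5] sigmatropic shift of hydrogen from a methyl group, cis to the carbonyl group, to the oxygen of an enone or enal, giving a dienol.

H2-O1 is the new bond on the product side and H2-C2 is the bond that is gone: H2 passes from C2 to O1. In the reactant, O1 is a carbonyl oxygen with no hydrogen on it, double-bonded to C7. Besides O1, C7 carries C6 and a benzene ring, and that benzene ring has a cyano group meta to C7. C6 and C8 are the two alkene carbons of a five-membered carbon ring, whose other three ring atoms are methylene groups. C6 bears C7, C8 bears the methyl carbon C2, and neither of the two alkene carbons carries a hydrogen. C2 holds three hydrogens, H2 among them. The reactant is a neutral aryl cyclopentenyl ketone.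

The product is a neutral isomer of the reactant, and its two carbon-carbon double bonds each have one end on the ring. C2-C8 rises to a double bond, which makes C2 a methylene end with two hydrogens. C8-C6 drops to a single bond. C6-C7 rises to a double bond. C7-O1 drops to a single bond, and O1 is now a hydroxyl oxygen carrying the former H2. The product is drawn with a defined geometry at C6-C7, with O1 cis to C8.

A reaction energy is the difference between the reactant and the product, each at its lowest located minimum; the energies are electronic, in the gas phase; the geometries come from B3LYP-D3(BJ)/def2-SVP and stay the same at both levels. For this step the calculation gives a reaction energy of 10.6 kcal/mol at M06-2X/def2-TZVP and of 13.0 kcal/mol at ωB97M-V/def2-TZVP: the reaction energy shifts by +2.4 kcal/mol. Within the class, over 225 counted steps, the shift has a median of +1.8 kcal/mol, eight of ten from +1.5 kcal/mol to +2.3 kcal/mol; this step is among those counted and lies over that span. With a further step of this class in hand, the reaction energy at ωB97M-V/def2-TZVP is estimated as the one at M06-2X/def2-TZVP plus 1.8 kcal/mol, give or take 0.5 kcal/mol, as far as that span reaches from the median; what the margin covers is the shift's spread among the counted steps, not the error of either level. On this step: 10.6 kcal/mol plus 1.8 kcal/mol gives 12.4 kcal/mol, against 13.0 kcal/mol at ωB97M-V/def2-TZVP; the two values lie 0.6 kcal/mol apart, outside the margin; if the 1.8 kcal/mol is left out, the gap comes to 2.4 kcal/mol.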